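Class, put yourself beside the forecaster, who had only this in front of it: `n1cnc(-n2cnc(C[N:9](CC)CC#C)c2)cc1NC(NCC)=S.C[CH2:6][Br:7]>>C([N+:9]([CH2:6]C)(CC)CC#C)c1cn(cn1)-c1cc(ncn1)NC(NCC)=S.[Br-:7]`. What happens here is an SN2 attack on an alkyl halide by a tertiary amine. What came to its mind at once? The forecaster thought that two neutral molecules would have to become a pair of separated charges, and that this should be costly.

What might push the barrier up? The forecaster reasoned that three carbon groups on N9 would make the approach to C6 harder. It thought that the methyl group on C6 would add to that difficulty. The forecaster argued that the propargyl and heteroarylmethyl groups should draw electron density away from N9 and make its lone pair less nucleophilic.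

And what might pull the barrier down? You would look to the rest of the substrate, and so did the forecaster. It expected the large polarizable substrate to offer contact with the bromoethane, and it thought that the two rings could ease the growing ion pair. The forecaster thought that the thiourea hydrogens might reach the departing bromide, but it expected only a small help from them. The forecaster weighed these effects and guessed a figure for the barrier.

How should the two changing bonds look at the transition state? The forecaster reasoned that charge separation would have to be paid for late, so the carbon-bromine bond should be strongly stretched. It expected the forming N9-C6 bond to be fairly short, though well above its final length. It reasoned that the groups on N9 would keep that bond from being any shorter.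

Now you can turn to the calculation. A neural network potential named OrbMol v2 produced both geometries and energies. The zero is the isolated molecules, with gas-phase electronic energy, if nothing else is said.

How high is the climb? The calculation arrives at a barrier of 17.7 kcal/mol. The blind forecast of 22.0 kcal/mol for the barrier lay 4.3 kcal/mol too high. The path was followed from a single initial conformer.

How do the three reacting atoms line up? The optimised structure shows N9-C6-Br7 at 158° at the saddle. Wiberg bond orders and charges are those of GFN2-xTB. The saddle point shows C6-Br7 with a bond order of 0.55 at the saddle point and N9-C6 with a bond order of 0.30.

What about the distance to bromine? The computed structures have C6-Br7 of length 1.96 Å at the path's start and a C6-Br7 distance of 2.52 Å in the transition structure. The forecast of 2.50 Å for C6-Br7 was 0.02 Å too short.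

And the bond that forms? Here you find N9-C6 measuring 1.51 Å at the product end and an N9-C6 distance of 2.10 Å at the saddle. The forecast of 2.05 Å for N9-C6 proved 0.05 Å too short. The potential was trained to match ωB97M-V with def2-TZVPD.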